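As drawn, `N[c:7]1[cH:9][c:5](O)[nH:3][cH:8]1` is a five-membered ring of four carbons and the nitrogen N3, which carries a hydrogen. C5 and C8 are the two carbons bonded to N3. C5 bears the hydroxyl group, while C8 bears only a hydrogen. C7, the neighbour of C8, carries the amino group, and C9 links C7 to C5. In the product `N[C:7]1=[CH:9][C:5]2(O)[CH:8]1[NH:3]2` no bond of this ring is cut. One bond is added: C5-C8 forms across the ring. N3, C5 and C8 then make up a three-membered ring, and C5, C8, C7 and C9 a four-membered one, the two rings sharing the new bond. The one carbon-carbon double bond drawn in the product lies between C7 and C9. The reacting atoms C5 and C8 at the transition state form a ring of three atoms with the bridging nitrogen.

From the structures alone, the forecaster reasoned that the cyclic delocalization of the five-membered ring would have to be given up entirely for a single new sigma bond. It thought that this loss would come at a heavy price, and that the two small fused rings of the product would place it very high in energy. The forecaster concluded that the transition state should therefore look like the product, with C5 and C8 already close. The hydroxyl and amino groups were expected to soften the cost only slightly. With one bond made and none cut, the forecaster expected no intermediate on the way.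

The path can be followed through the one bond that is made. On conventions: what follows is electronic energy at B3LYP-D3(BJ)/def2-SVP in the gas phase wherever nothing else is named, with each barrier counted from the minimum at the reactant end of the path; the bond orders are of Wiberg's kind, in the IAO basis and the charges are IAO charges.

What separates C5 and C8 on the reactant side of the summit? The calculation gives this answer: 28% into the stretch of the path in which the bonds change, the electronic energy at B3LYP-D3(BJ)/def2-SVP in the gas phase stands at 87.7 kcal/mol above the minimum at the reactant end of the path; C5-C8 is 1.99 Å long (bond order 0.38).

The next thing to look at is the same pair of atoms just past the summit, where 51% into that stretch the energy stands at 88.6 kcal/mol; C5-C8 is 1.83 Å long (bond order 0.60).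

Where between these lies the top of the path? In the calculation, the transition state comes at 44% of the stretch of the path in which the bonds change. On its position, the blind forecast that the transition state would be late does not hold: judged by how far the bond changes have come, the transition state is central.

How many stages does the path have? Here the forecast that the path would run in one stage holds: the path runs in one stage.

What remains is the height of the summit. The calculation gives a barrier of 88.8 kcal/mol in electronic energy above the minimum at the reactant end of the path at B3LYP-D3(BJ)/def2-SVP in the gas phase. A single-point energy on the same geometries gives a barrier of 85.3 kcal/mol in electronic energy above the minimum at the reactant end of the path at ωB97M-V/def2-TZVP//B3LYP-D3(BJ)/def2-SVP in the gas phase. On the height, the blind forecast of 65.0 kcal/mol for the barrier in electronic energy above the minimum at the reactant end of the path at B3LYP-D3(BJ)/def2-SVP in the gas phase came out 23.8 kcal/mol too low.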